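How high is the barrier to turning one ring past the other in each of these two molecules? The first drawing is compound P, `c1cc([O:1][c:5]2[c:3]([cH:7]c(Cl)cc2)-[c:10]2[c:4](n[nH][cH:8]2)[CH3:6])c(cc1S(=O)(=O)Nc1nccs1)F`, in which C10 of a five-membered ring with two adjacent nitrogens is bonded to C3 of a benzene ring. The second is compound Q, `c1c([cH:19][c:16]([c:12]([O:18]C(F)(F)F)c1)-[c:20]1[cH:14]c2NC(=O)CC(C)(C)c2c[c:13]1[CH3:15])/C=C/C(O)=O`, in which C20 of a benzene ring fused to a six-membered lactam is bonded to C16 of another benzene ring. The origin of both energies and geometries is a neural network potential, OrbMol v2. An answer starts from the atoms flanking the moving bond. Next to the axis of compound P, C8 bears a hydrogen, C4 bears a methyl group, C7 bears a hydrogen and C5 bears an ether oxygen. Of the four atoms beside the axis of compound Q, C13 bears a methyl group, C14 bears a hydrogen, C12 bears an ether oxygen and C19 bears a hydrogen. The drawings place the same kinds of neighbour at the axis. They differ in what carries those neighbours: the methyl group sits on a five-membered ring in compound P and on a six-membered ring in compound Q. The ether oxygen leads to a further benzene ring in compound P and to a trifluoromethyl group in compound Q. In each the step is a rotation about the bond linking two aromatic rings, through the plane. Going through the plane brings C4 of compound P past C7 and C8 past C5. Going through the plane brings C13 of compound Q past C19 and C14 past C12. In both drawings, then, one edge sets a methyl group against a ring hydrogen, and the other sets a ring hydrogen against an ether oxygen. Gas-phase electronic energy is meant, counted from the starting minimum. The calculation yields a climb of 1.7 kcal/mol to the saddle point for compound P and a barrier of 14.0 kcal/mol for compound Q. One starting conformer of each molecule was followed. The geometry of the first drawing comes next. At the top the angle between the two ring planes of compound P comes to 0°; it is about 40° at the outset and about 40° at the finish. Where C4 of compound P passes C7, the nearest approach is H6···H7 at 2.12 Å. Where C8 of compound P passes C5, the nearest approach is H8···O1 at 2.23 Å. C10-C3 of compound P keeps the value 1.47 Å from start to end. The end minus the start of compound P is 0.1 kcal/mol, too little to call one the lower. The potential stands in for ωB97M-V with def2-TZVPD. The second drawing follows in the same order. At the top the twist about C20-C16 of compound Q comes to 2°; it is about 70° at the outset and about 60° at the finish. Where C13 of compound Q passes C19, the nearest approach is H15···H19 at 1.89 Å. On the edge where C14 of compound Q faces C12, the closest contact at the top is H14···O18 at 1.99 Å. Each molecule has a single computed saddle point here, and others may exist. The angle C13-C20-C16 of compound Q moves from 121° through 125° at the top to 121°, and C20-C16 of compound Q moves from 1.49 Å through 1.51 Å at the top to 1.49 Å. These molecules differ in more than the groups next to the axis. The end of compound Q lies at 0.3 kcal/mol against the start, which counts as level. From compound P to compound Q the barrier goes up by 12.3 kcal/mol.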